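`C[C:3](=[O:7])[N:4](c1ccccc1Cl)[SiH3:1]`

On N4 of the reactant sit a silyl group, Si1 with its three hydrogens, and a phenyl ring with a chlorine on an ortho carbon; the third neighbour of N4 is C3, which bears a methyl group and a double bond to O7: `C[C:3](=[O:7])[N:4](c1ccccc1Cl)[SiH3:1]>>C/[C:3]([O:7][SiH3:1])=[N:4]\c1ccccc1Cl`. The step drawn here, read from left to right, is a 1,3-shift of a silyl group from nitrogen to oxygen.

What is the reactant? C3, O7 and the methyl group make up an acetyl group, so the molecule is an amide. Its nitrogen N4 carries no hydrogen: the acetyl group, the aryl ring and the silyl group fill its three places. Si1 has one bond to a heavy atom, the bond to N4. O7 has one neighbour, C3.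

Which bonds change? Si1-N4 breaks, and Si1-O7 forms. The silyl group stays within the same molecule, and the chain N4, C3, O7 is the bridge it crosses. In that chain, N4-C3 rises to a double bond and C3-O7 drops to a single bond. The methyl group on C3, the aryl ring on N4 and the chlorine on the ring stay as drawn.

What is new in the product? It is an isomer of the reactant, with a silicon-oxygen bond and a carbon-nitrogen double bond. O7 now bears the silyl group, C3 bears the methyl group, O7 and N4, and N4 bears C3 and the aryl ring alone.

Geometries from B3LYP-D3(BJ)/def2-SVP; on them electronic energies in the gas phase, barriers from the reactant at its lowest located minimum. 11.9 kcal/mol at B3LYP/def2-SVP, 13.5 kcal/mol at B3LYP-D3(BJ)/def2-SVP: this step's barrier moves by +1.6 kcal/mol between the two. Eight of ten of the 137 steps of its class computed alike show a move between +0.6 kcal/mol and +1.5 kcal/mol, with a median of +1.0 kcal/mol: this step lies over the upper end of that span. The barrier at B3LYP/def2-SVP with the class's median added came within 0.5 kcal/mol of the barrier at B3LYP-D3(BJ)/def2-SVP in eight of ten or more of these steps: allow for as much on a next step of the class. For this step the sum did not come within the allowance: 12.9 kcal/mol, 0.6 kcal/mol from its barrier at B3LYP-D3(BJ)/def2-SVP; without the median added the miss is 1.6 kcal/mol; this step is itself among the 137 steps counted.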